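Which bonds change in the step `C1COC([C:6]#[N+:8][N-:3][CH:1]=[CH2:2])O1>>C1COC([C:6]2=[N:8][N:3]=[CH:1][CH2:2]2)O1`, and what sits at its reacting atoms?

The step drawn here, read from left to right, is a 1,5-electrocyclisation of an N-vinyl nitrile imine.

One bond has to be made, C6-C2, and none has to be broken outright as drawn. C6-N8 is drawn triple in the reactant and double in the product. C1-C2 drops to a single bond, and N3-C1 rises to a double bond. The reactant is an open chain of five heavy atoms, C6, N8, N3, C1 and C2, with a formal plus charge on N8 and a formal minus charge on N3. Its vinyl end consists of C1, which carries one hydrogen, and C2, which carries two. The product is a neutral molecule with no formal charges. Its new ring has five members, three carbons and two nitrogens. In this ring, C2 is a methylene carbon bonded to both C1 and C6. No hydrogen sits on C6. Its substituent is a dioxolane ring, joined through the carbon between that ring's two oxygens.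

A reaction energy is the difference between the reactant and the product, each at its lowest located minimum; the energies are electronic, in the gas phase; only the level of the energy changes: the geometries are those of B3LYP-D3(BJ)/def2-SVP.

The reaction energy of this step is -46.1 kcal/mol at M06-2X/def2-TZVP, -51.3 kcal/mol at ωB97M-V/def2-TZVP, a shift of -5.2 kcal/mol.

For this class (133 counted steps), the shift has a median of -5.8 kcal/mol, eight of ten from -6.5 kcal/mol to -5.1 kcal/mol; this step, one of those counted, lies inside that span.

For a further step of this class, its reaction energy at M06-2X/def2-TZVP less 5.8 kcal/mol stands for the one at ωB97M-V/def2-TZVP, give or take 0.7 kcal/mol, that span's farthest reach from its median; the margin is on the shift between the two levels alone, not on how accurate either level is.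

This step by the rule: -46.1 kcal/mol less 5.8 kcal/mol comes to -51.9 kcal/mol; at ωB97M-V/def2-TZVP the calculation gives -51.3 kcal/mol, a gap of 0.6 kcal/mol, inside the margin.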